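Look at the ring with me before anything else. The reactant `Cc1cc[cH:1][nH:9]1` is a five-membered ring holding one nitrogen, N9, which already carries a hydrogen of its own. On one side of N9 sits C1, a ring carbon bearing H1. On the other side of N9 sits the ring carbon that carries the methyl group. The product is `CC1=CC=[C-:1][NH2+:9]1`: N9 now holds two hydrogens and a formal positive charge, and C1 holds no hydrogen and a formal negative charge.

Which bonds must change? C1-H1 breaks and N9-H1 forms. C1 and N9 are direct neighbours, so the reacting atoms C1, H1 and N9 make a ring of three atoms at the transition state. No second molecule takes part.

What would you expect from the drawing alone? The forecaster reasoned that the ring would give up the delocalised lone pair of N9 and that the product would carry separated charges with nothing to spread them. It reasoned that the methyl group would do nothing to help. The product was therefore expected to lie high above the reactant, and the triangle with the bridging hydrogen was expected to lie above that. From such a climb the forecaster inferred that the transition state should look like the product. It pictured the carbon-hydrogen bond stretching before the nitrogen-hydrogen bond tightened. The whole motion was expected to be a single sweep with no stop on the way.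

Now walk the path from the reactant end. Two conventions are needed: the level is B3LYP-D3(BJ)/def2-SVP in the gas phase and the energies are given in electronic energy, unless something else is named; a barrier is counted from the minimum at the reactant end of the path. Also, by bond order is meant the Wiberg bond order in the IAO basis.

Where does H1 stand near the start of the stretch, and how is it held by its two partners? There you find this: 8% into the stretch of the path in which the bonds change, the energy at B3LYP-D3(BJ)/def2-SVP stands at 57.3 kcal/mol; N9-H1 is 1.63 Å long (bond order 0.05), C1-H1 is 1.15 Å long (0.87).

Next, keep your eye on the same two distances and go to the product end of the stretch. At that end, 100% into that stretch the energy stands at 84.5 kcal/mol; N9-H1 is 1.04 Å long (bond order 0.83), C1-H1 is 1.85 Å long (0.05).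

Where between these two points is the top? At this level the transition state lies at 58% of the stretch of the path in which the bonds change. On its position: the blind forecast that the transition state would be late holds: this is a late transition state.

How far has each bond come at the top? According to the calculation, C1-H1 and N9-H1 are about equally far along at the transition state. On the sequence: the blind forecast that C1-H1 would change before N9-H1 along the path stays open: the calculation does not settle it.

Does the path pause anywhere? On its shape: the forecast that the path would run in one stage holds: the path runs in one stage.

How high is the top? The calculation gives a 92.1 kcal/mol barrier in electronic energy above the minimum at the reactant end of the path at B3LYP-D3(BJ)/def2-SVP in the gas phase, and beside it an 89.0 kcal/mol barrier in electronic energy above the minimum at the reactant end of the path at ωB97M-V/def2-TZVP//B3LYP-D3(BJ)/def2-SVP in the gas phase. On the height: the blind forecast of 75.0 kcal/mol for the barrier in electronic energy above the minimum at the reactant end of the path at B3LYP-D3(BJ)/def2-SVP in the gas phase came out 17.1 kcal/mol too low.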